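The forecaster saw no number of the calculation. It saw the structures and the bonds that change, and these are open to any reader: `C=CC[N:6]=[N+:2]=[N-:5].COCC[C:1]#[CH:4]>>C=CC[n:6]1[n:2][n:5][c:1](CCOC)[cH:4]1`.

The step drawn here, read from left to right, is a 1,3-dipolar cycloaddition of an azide to an alkyne.

Partner A is `C=CC[N:6]=[N+:2]=[N-:5]`, which bears N2, N5 and N6, and partner B is `[CH:4]#[C:1]CCOC`, which bears C1 and C4. In partner A the nitrogen chain runs N6, N2, N5, with the allyl group on N6. In partner B the triple bond joins C1 and C4, with the methoxyethyl chain on C1 and a hydrogen on C4. N6-C4 forms and N5-C1 forms. The product holds a ring of five atoms.

Where should the two new bonds stand at the transition state? The forecaster reasoned that C1 would be the less open end of the triple bond. It also mistakenly thought the terminal nitrogen slightly more nucleophilic, though in an azide the nucleophilic end is the substituted nitrogen, here N6. It expected N6-C4 to be a little more advanced and shorter than N5-C1, and it expected the difference to be mild.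

What should the transition state look like? The forecaster reasoned that building the ring from a linear dipole and a triple bond should be strongly exothermic. It concluded that the transition state should be early.

How high should the barrier be? The forecaster judged that neither partner carried strong activation. It reasoned that the allyl group should act as a simple alkyl substituent. It thought the ether oxygen too far away to polarize the triple bond. It expected the barrier of an unactivated alkyl azide meeting an unactivated terminal alkyne.

The geometry comes first. The optimised saddle point has N6-C4 measuring 2.18 Å at the transition state. The forecast of 2.18 Å for N6-C4 is exactly the calculated value and counts as a hit. The other new bond comes out as N5-C1 measuring 2.20 Å. The forecast of 2.26 Å for N5-C1 is 0.06 Å longer than the calculated value and counts as a hit. The ring of the product closes with N6-C4 measuring 1.36 Å at the product end of the path and N5-C1 measuring 1.37 Å.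

How far have the bonds come at that saddle point? The charges are IAO charges and the bond orders are of Wiberg's kind, in the IAO basis, at B3LYP-D3(BJ)/def2-SVP. The two new bonds stand at N6-C4 with a bond order of 0.28 at the transition state and N5-C1 with a bond order of 0.29. On average the two forming bonds stand at 22% of their change in bond order. The blind forecast that the transition state would be early holds: the transition state is early.

Do the two new bonds keep pace along the way? The path runs in one stage, and along the path N6-C4 and N5-C1 change together. The calculation assigns a synchronicity of 0.98 at the transition state. N6-C4 and N5-C1 are about equally far along at the transition state.

What happens inside each partner at this point? The same saddle point has N2-N5 with a bond order of 2.11 at the transition state and C4-C1 with a bond order of 2.54.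

Has charge passed from one partner to the other? The saddle point carries a net charge of -0.01 e on partner A at the transition state and a net charge of 0.01 e on partner B at the transition state.

Which pair of frontier orbitals stands closer in energy? The gap from the HOMO of partner A to the LUMO of partner B at B3LYP-D3(BJ)/def2-SVP, 8.1 eV, is larger than the gap from the HOMO of partner B to the LUMO of partner A at B3LYP-D3(BJ)/def2-SVP, 6.2 eV.

What does it cost to bring the partners into this shape? Unless something else is named, an energy here is an electronic energy with zero-point energy at ωB97M-V/def2-TZVP on geometries from B3LYP-D3(BJ)/def2-SVP in the gas phase and a barrier is counted from the separated molecules. The 19.0 kcal/mol of electronic energy to distort partner A, the 8.9 kcal/mol of electronic energy to distort partner B and the electronic interaction energy of -13.4 kcal/mol between them add up to the barrier of 14.5 kcal/mol in electronic energy above the separated molecules at B3LYP-D3(BJ)/def2-SVP in the gas phase.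

How high is the barrier on the reference scale? Keeping the structures of the saddle point and of the minima on both sides as B3LYP-D3(BJ)/def2-SVP gave them, the barrier in electronic energy with zero-point energy above the separated molecules in the gas phase is 15.4 kcal/mol at B3LYP-D3(BJ)/def2-SVP, 21.5 kcal/mol at B3LYP/6-31G(d), 14.5 kcal/mol at B3LYP-D3(BJ)/6-31G(d), 19.8 kcal/mol at B3LYP-D3(BJ)/def2-TZVP and 21.8 kcal/mol at ωB97M-V/def2-TZVP. The blind forecast of 25.0 kcal/mol for the barrier in electronic energy with zero-point energy above the separated molecules at ωB97M-V/def2-TZVP//B3LYP-D3(BJ)/def2-SVP in the gas phase lies 3.2 kcal/mol over the calculated value.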